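Two new bonds have to be made in `C/[N+:3]([O-:4])=[CH:8]/c1cccc(Cl)c1.FC(F)[C:7]#[CH:9]>>C[N:3]1[O:4][C:7](C(F)F)=[CH:9][C@H:8]1c1cccc(Cl)c1`: C8-C9 and O4-C7. No pair of atoms loses its link entirely, yet the drawing asks for changes elsewhere too: C8-N3 drops to a single bond, and C9-C7, a triple bond on the left, stands as a double bond on the right.

Take each partner in turn. In the left-hand molecule, N3 carries a methyl group and a formal positive charge, O4 carries a formal negative charge, and C8 bears one hydrogen and a phenyl ring with chlorine in a meta position. In the other molecule, C7 bears the difluoromethyl group and C9 is the terminal carbon with its hydrogen. The new bonds join O4 to the substituted carbon C7, and C8 to the terminal carbon C9. The drawn product is a five-membered ring of N3, O4, C7, C9 and C8, with the double bond between C7 and C9 and a stereocentre at C8. Atoms N3 and O4 stay joined in that ring, the methyl group stays on N3, and the formal charges of the left-hand molecule are gone from the drawn product.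

The step drawn here, read from left to right, is a 1,3-dipolar cycloaddition of a nitrone to an alkyne.

Two conventions come in here. Throughout, the level is B3LYP-D3(BJ)/def2-SVP in the gas phase, the energies are given in electronic energy and a barrier is counted from the complex of the two partners, unless something else is named. Likewise, by bond order is meant the Wiberg bond order in the IAO basis, by charge the IAO charge.

The atoms to watch are C8 and C9, and O4 and C7. 24% into the stretch of the path in which the bonds change, the electronic energy at B3LYP-D3(BJ)/def2-SVP in the gas phase stands at 14.6 kcal/mol above the complex of the two partners; C8-C9 is 2.43 Å long (bond order 0.14), O4-C7 is 2.26 Å long (0.15).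

Where does the transition state lie? The transition state is reached at 43% of the stretch of the path in which the bonds change.

Is it early or late by the bond orders? At the transition state the two forming bonds stand, on average, at 33% of their change in bond order; under 40% counts as early and over 60% as late, so it is early; the per cent of the stretch measures something else, the place on the way.

How high does the energy stand at that transition state? The calculation finds a barrier that comes to 18.4 kcal/mol in electronic energy above the complex of the two partners at B3LYP-D3(BJ)/def2-SVP in the gas phase. Beside it stands a barrier that comes to 19.2 kcal/mol in electronic energy above the complex of the two partners at ωB97M-V/def2-TZVP//B3LYP-D3(BJ)/def2-SVP in the gas phase.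

The path has a single stage.

Look again at the atoms C8, C9, O4 and C7. 96% into the stretch of the path in which the bonds change, the electronic energy at B3LYP-D3(BJ)/def2-SVP in the gas phase stands at 22.5 kcal/mol below the complex of the two partners; C8-C9 is 1.60 Å long (bond order 0.94), O4-C7 is 1.46 Å long (0.96).

The path goes on beyond the point at 96% of that stretch: the energy there is still 13.8 kcal/mol above the minimum at the product end of the path. The calculation gives a reaction energy of -36.3 kcal/mol in electronic energy between the minima at the two ends of the path at B3LYP-D3(BJ)/def2-SVP in the gas phase.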